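The bonds to be made and broken carry the atom labels of the reaction `CN1[CH2:5][CH:2]=[C:6](c2ccoc2)[CH2:3]1>>Cn1[cH:5][cH:2][c:6](-c2ccoc2)[cH:3]1.[H][H]`. The step drawn here, read from left to right, is a loss of dihydrogen from a five-membered ring (a 1,4-elimination across the ring). H5-H3 is the one bond to be made, and H5-C5 and C3-H3 are the two to be broken. The reactant `CN1[CH2:5][CH:2]=[C:6](c2ccoc2)[CH2:3]1` has a five-membered ring of one nitrogen and four carbons, with one carbon-carbon double bond in it. The nitrogen carries a methyl group and stands between C5 and C3, two carbons that have no bond to each other. C5 and C3 are both methylene carbons: each bears two hydrogens, with H5 on C5 and H3 on C3. The other way round the ring runs from C5 through C2 and C6 to C3, and C2 and C6 are the two ends of the double bond. C2 bears one hydrogen. C6 bears no hydrogen; its substituent is a furan ring, attached through a carbon that has no bond to the furan oxygen. Neither the furan ring nor the methyl group carries a label, and none of their bonds stands among those that change. Within the five-membered ring, C5-C2 rises to a double bond, C6-C3 rises to a double bond, and C2-C6 drops to a single bond. The product `Cn1[cH:5][cH:2][c:6](-c2ccoc2)[cH:3]1` has a pyrrole ring with these two new double bonds, and C5 and C3 now bear one hydrogen each. Beside it stands `[H][H]`, the dihydrogen molecule that holds the new H5-H3 bond. Geometries from B3LYP-D3(BJ)/def2-SVP; on them electronic energies in the gas phase, barriers from the reactant at its lowest located minimum. +1.0 kcal/mol: by so much this step's barrier moves from B3LYP-D3(BJ)/def2-SVP, 47.1 kcal/mol, to B3LYP-D3(BJ)/def2-TZVP, 48.1 kcal/mol. In its class, 149 steps computed alike, the same change comes to +0.9 kcal/mol in the median and to between +0.3 kcal/mol and +1.7 kcal/mol in eight of ten: this step lies inside that span. Add the class's median to a barrier at B3LYP-D3(BJ)/def2-SVP: in eight of ten or more of these steps the sum lay within 0.8 kcal/mol of the barrier at B3LYP-D3(BJ)/def2-TZVP; on a next step of the class allow for as much. For this step too the sum came within the allowance: 48.0 kcal/mol, 0.1 kcal/mol from its barrier at B3LYP-D3(BJ)/def2-TZVP.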